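`N#Cc1cccc([C:3]#[N+:1][O-:5])c1.CO[C:9]#[CH:8]`

How do I follow the atoms of this nitrile oxide and this alkyne on their way into one ring, and how high is the climb?

Begin with the ring of atoms in which the bonds change: five atoms, with C3, N1 and O5 from one molecule and C9 and C8 from the other. Here is the reaction as drawn, with those labels on it: `N#Cc1cccc([C:3]#[N+:1][O-:5])c1.CO[C:9]#[CH:8]>>CO[c:9]1[c:3](-c2cccc(C#N)c2)[n:1][o:5][cH:8]1`.

As drawn, from left to right, this step is a 1,3-dipolar cycloaddition of a nitrile oxide to an alkyne.

Take the left side slowly, atom by atom. The nitrile oxide carries a benzene ring, and that ring holds two groups with one ring carbon between them: a cyano group and the chain that reacts. In that chain C3 stands on the benzene ring and is joined by a triple bond to N1, which bears a formal positive charge. N1 is joined to O5, which bears a formal negative charge. So C3 and O5 are the two ends of a chain of three atoms. In the alkyne, C9 carries a methoxy group, a triple bond joins it to C8, and C8 carries one hydrogen.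

Now the right side. C9 is joined to C3, C8 is joined to O5, and N1 and O5 are still bonded to each other, so the drawn product has a ring of five atoms. The benzene ring stands on C3, the methoxy group on C9 and the hydrogen on C8. Two bonds form: C3-C9 and O5-C8. C3-N1 and C9-C8 now stand as ring bonds, and the formal charges are gone from the drawing.

That is all the drawing gives. What it leaves open is the path between the two sides, so we turn to the calculation. Two conventions apply from here on. Barriers are counted from the complex of the two partners; unless something else is named they are given in electronic energy, in the gas phase, at B3LYP-D3(BJ)/def2-SVP. Bond orders are Wiberg bond orders in the IAO basis and charges are IAO charges.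

Where does the transition state lie? The transition state comes at 24% of the stretch of the path in which the bonds change.

How high does it stand? The calculation gives a barrier in electronic energy above the complex of the two partners at B3LYP-D3(BJ)/def2-SVP in the gas phase that comes to 18.4 kcal/mol. Beside it stands a barrier in electronic energy above the complex of the two partners at ωB97M-V/def2-TZVP//B3LYP-D3(BJ)/def2-SVP in the gas phase that comes to 20.9 kcal/mol.

What distances separate C3 from C9 and O5 from C8 at this part of the path? 24% into the stretch of the path in which the bonds change, the electronic energy at B3LYP-D3(BJ)/def2-SVP in the gas phase stands at 18.4 kcal/mol above the complex of the two partners; C3-C9 is 2.25 Å long (bond order 0.26), O5-C8 is 2.33 Å long (0.21).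

How far have the bond changes come at the transition state? Judged by how far the bond changes have come at the transition state, 20% on average (under 40% early, over 60% late), the transition state is early; the per cent of the stretch says where it lies on the way, which is another measure.

Along the path the bonds change in one stage.

What do C3-C9 and O5-C8 show at a second stop on the stretch? 76% into the stretch of the path in which the bonds change, the electronic energy at B3LYP-D3(BJ)/def2-SVP in the gas phase stands at 31.1 kcal/mol below the complex of the two partners; C3-C9 is 1.64 Å long (bond order 0.97), O5-C8 is 1.78 Å long (0.83).

The point at 76% of that stretch is not the path's end: its energy stands 47.3 kcal/mol above the minimum at the product end of the path. The step has a -78.4 kcal/mol reaction energy in electronic energy between the minima at the two ends of the path at B3LYP-D3(BJ)/def2-SVP in the gas phase.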